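`c1cc([C@:9]23[CH:8]=[CH:6][C@H:2]([CH:11]=[CH:7]2)[CH2:10][CH2:5]3)ccn1`

A: Look at the groups on the reacting atoms. The bridgehead C9 carries a pyridyl group, attached through the ring carbon opposite the nitrogen, while the other bridgehead, C2, carries a hydrogen.

B: And what joins the two bridgeheads?

A: Three bridges. One runs through C8 and C6, one through C7 and C11, and the third is the two-carbon link of C5 and C10, with C5 on C9 and C10 on C2. The step as drawn is `c1cc([C@:9]23[CH:8]=[CH:6][C@H:2]([CH:11]=[CH:7]2)[CH2:10][CH2:5]3)ccn1>>c1cc(-[c:9]2[cH:8][cH:6][cH:2][cH:11][cH:7]2)ccn1.[CH2:10]=[CH2:5]`.

B: Does anything sit on C5 or C10?

A: Only hydrogens; each is a methylene end. As drawn, from left to right, this step is a retro-Diels-Alder loss of an alkene from a bicyclooctadiene to an arene.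

B: Which bonds go?

A: C9-C5 and C2-C10 break. C5 and C10 leave as ethylene, and the ring of C9, C8, C6, C2, C11 and C7 stays behind as a benzene ring bearing the pyridyl group.

B: What would one expect from these structures?

A: The forecaster reasoned that the path should run in one stage, since no sensible intermediate could lie between a bicyclic adduct and two stable fragments. The forecaster reasoned that a pyridyl group could delocalize radical or charge character at C9. It expected C9-C5 to stretch before C2-C10 for that reason.

B: And the place and height of the saddle?

A: The forecaster argued that the step should release much energy on reaching a benzene ring and ethylene, so the transition state should be early. The forecaster reasoned that two carbon-carbon bonds must break with only partial compensation at the saddle point, and it expected the barrier to reflect that.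

B: Then walk the path.

A: Energies are given in electronic energy at B3LYP-D3(BJ)/def2-SVP in the gas phase, unless something else is named, and a barrier is counted from the minimum at the reactant end of the path. The bond orders are of Wiberg's kind, in the IAO basis and the charges are IAO charges. Watch C9-C5 and C2-C10: 3% into the stretch of the path in which the bonds change, the electronic energy at B3LYP-D3(BJ)/def2-SVP in the gas phase stands at 6.1 kcal/mol above the minimum at the reactant end of the path; C9-C5 is 1.78 Å long (bond order 0.84), C2-C10 is 1.63 Å long (0.91).

B: Where does the transition state lie?

A: The transition state comes at 43% of the stretch of the path in which the bonds change. The blind forecast that the transition state would be early does not hold: the two breaking bonds have made 49% of their change in bond order at the transition state, on average: by that measure (under 40% early, over 60% late) it is central; where it lies on the way, in per cent of the stretch, is another measure.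

B: How high is the climb?

A: The calculation gives a barrier in electronic energy above the minimum at the reactant end of the path at ωB97M-V/def2-TZVP//B3LYP-D3(BJ)/def2-SVP in the gas phase that comes to 33.0 kcal/mol. The path's own figure is a barrier in electronic energy above the minimum at the reactant end of the path at B3LYP-D3(BJ)/def2-SVP in the gas phase that comes to 25.6 kcal/mol. The blind forecast of 40.0 kcal/mol for the barrier in electronic energy above the minimum at the reactant end of the path at B3LYP-D3(BJ)/def2-SVP in the gas phase was 14.4 kcal/mol too high.

B: Do C9-C5 and C2-C10 change together or one after the other?

A: C9-C5 is half changed at 42% of the stretch of the path in which the bonds change, and C2-C10 is half changed at 46% of that stretch. The sequence: the blind forecast that C9-C5 would change before C2-C10 along the path stays open: the calculation does not settle it.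

B: In how many stages does the path run?

A: The forecast that the path would run in one stage holds: the path runs in one stage.

B: What do C9-C5 and C2-C10 look like on the far side of the saddle?

A: In the calculation, 73% into the stretch of the path in which the bonds change, the electronic energy at B3LYP-D3(BJ)/def2-SVP in the gas phase stands at 15.6 kcal/mol above the minimum at the reactant end of the path; C9-C5 is 2.42 Å long (bond order 0.14), C2-C10 is 2.33 Å long (0.16). The point at 73% of that stretch is not the path's end: its energy stands 27.6 kcal/mol above the minimum at the product end of the path. The step shows a reaction energy in electronic energy between the minima at the two ends of the path at B3LYP-D3(BJ)/def2-SVP in the gas phase that comes to -12.0 kcal/mol.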